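Bonds to make and break in `CC(C)(C)[C:3]([CH+][C:2](C)=[CH2:8])=[CH2:4]>>CC(C)(C)[C:3]1=C[C+:2](C)[CH2:8][CH2:4]1`: C8-C4 forms, and as drawn no bond breaks. As drawn, from left to right, this step is a 4 pi electrocyclic ring closure of a pentadienyl cation. Reactant, for later me: the cation is an open chain of five carbons, read from one end as C8, C2, an unlabelled carbon, C3, C4. C8 and C4 are the two methylene ends, each with two hydrogens and one chain neighbour. As drawn, C8-C2 and C3-C4 are the double bonds, one on each side of the unlabelled middle carbon. That middle carbon carries one hydrogen and the formal positive charge. C2 carries a methyl group. C3 carries a tert-butyl group, whose quaternary carbon has three methyl groups and no hydrogen. The branches therefore stand on the inner carbons C2 and C3, right beside the charged carbon, and the two ends bear hydrogens alone. Now the changes. C8-C4 links the two ends of the chain. C8-C2 drops to a single bond. C3-C4 drops to a single bond. Both sides hold ten carbons, and no hydrogen changes its carbon. What is new in the product is a five-membered ring, closed by C8-C4 and holding all five chain carbons. C8 and C4 are now neighbouring methylene carbons of that ring. A ring double bond runs from C3, still with its tert-butyl group, to the former middle carbon, and C2, still with its methyl group, now carries the formal positive charge. Both barriers are electronic energies in the gas phase, counted from the reactant at its lowest located minimum, on geometries from B3LYP-D3(BJ)/def2-SVP. 2.8 kcal/mol at M06-2X/def2-TZVP, 1.4 kcal/mol at ωB97M-V/def2-TZVP: this step's barrier moves by -1.4 kcal/mol between the two. Of its class 188 steps are computed alike: for them that move has a median of -1.2 kcal/mol, and eight of ten lie between -1.7 kcal/mol and -0.8 kcal/mol: this step lies inside that span. What to allow for on a next step of this class computed alike: 0.5 kcal/mol around the barrier at M06-2X/def2-TZVP with the class's median added, as in eight of ten or more of these steps. For this step too the sum came within the allowance: 1.6 kcal/mol, 0.2 kcal/mol from its barrier at ωB97M-V/def2-TZVP; with nothing added the two barriers lie 1.4 kcal/mol apart; this step is itself among the 188 steps counted.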